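Look at what you start from, group by group. In `C[C:1]#[N+:5][CH2-:3]` the reacting chain has three atoms: C1 carries a methyl group, N5 stands in the middle with a formal positive charge, and C3 is a methylene end with a formal negative charge. The partner, `COc1cccc([C:6]#[C:7]C)c1`, has a triple bond between C6 and C7, and those two carbons carry different groups: C6 has the benzene ring with the methoxy group, and C7 has a methyl group.

What can these two molecules make? Each possible product holds a five-membered ring with one nitrogen in it. Each end of the chain must find one carbon of the triple bond, and there are two ways to pair them. On path 2, written out as `C[C:1]#[N+:5][CH2-:3].COc1cccc([C:6]#[C:7]C)c1>>COc1cccc([C:6]2=[C:7](C)[CH2:3][N:5]=[C:1]2C)c1`, C1-C6 forms and C3-C7 forms. On path 1, written out as `C[C:1]#[N+:5][CH2-:3].COc1cccc([C:6]#[C:7]C)c1>>COc1cccc([C:6]2=[C:7](C)[C:1](C)=[N:5][CH2:3]2)c1`, C1-C7 forms and C3-C6 forms. Same atoms, swapped partners.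

What does the swap change in the drawing? In the product of path 2, the carbon with the benzene ring is bonded to C1, and the carbon with the methyl group is bonded to the methylene end. In the product of path 1, C6 is bonded to C3, and the two methyl-bearing carbons, C1 and C7, stand side by side in the ring. In each product, C6 and C7 are joined by a double bond, and C1-N5 has also dropped from a triple to a double bond.

Three things are open, and you can keep them in mind as we go. How far have the new bonds come at each transition state? How high is each barrier, and does one path have the lower one? And what sets the two transition states apart?

A word on terms for what comes: the bond orders are of Wiberg's kind, in the IAO basis and the charges are IAO charges, at B3LYP-D3(BJ)/def2-SVP.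

Take path 2. What separates the reacting carbons at its saddle point? In the optimised structure, C1-C6 at the transition state of path 2, 2.46 Å, and C3-C7, 2.48 Å, are about the same. Now swap the partners and look at path 1. Here the calculation finds that C1-C7 at the transition state of path 1, 2.36 Å, is shorter than C3-C6, 2.58 Å.

On to the energies. Unless something else is named, an energy here is an electronic energy at ωB97M-V/def2-TZVP on geometries from B3LYP-D3(BJ)/def2-SVP in the gas phase, and a barrier is counted from the separated molecules. Both paths leave from the same two molecules. How high is each barrier? In the calculation, the barrier in electronic energy above the separated molecules at ωB97M-V/def2-TZVP//B3LYP-D3(BJ)/def2-SVP in the gas phase on path 2, 9.2 kcal/mol, and that on path 1, 9.6 kcal/mol, are about the same. Set the two against each other and the barrier in electronic energy above the separated molecules at ωB97M-V/def2-TZVP//B3LYP-D3(BJ)/def2-SVP in the gas phase of path 1 and that of path 2 lie 0.4 kcal/mol apart, which counts as about the same. Which way does the fork go, then? Path 2 and path 1 lie too close to name a winner.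

What tells the two transition states apart? Try the charges, atom by atom. Start at C1, the chain carbon with the methyl group. There, the charge on C1 at the transition state of path 2, 0.09 e, is more positive than that at the transition state of path 1, 0.05 e. Now go to the methylene end of the chain, where the charge on C3 at the transition state of path 2, -0.28 e, is more negative than that at the transition state of path 1, -0.23 e. And the two carbons of the triple bond? Path 2 shows a charge of -0.09 e on C6 at the transition state of path 2 and a charge of -0.06 e on C7. Path 1 shows a charge of -0.10 e on C6 at the transition state of path 1 and a charge of -0.05 e on C7.

Back to the new bonds of path 1, with their two distances in mind. How do they stand in terms of progress? C1-C7 and C3-C6 are about equally far along at the transition state of path 1. And where do the saddle points lie along their paths? The transition state is early in both paths.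

What about the far side of the fork, the two ring products? In the calculation, the reaction energy in electronic energy between the separate, relaxed molecules of the two sides at ωB97M-V/def2-TZVP//B3LYP-D3(BJ)/def2-SVP in the gas phase on path 2, -95.1 kcal/mol, and that on path 1, -95.3 kcal/mol, are about the same. One last look at the two barriers: the barrier in electronic energy above the separated molecules at B3LYP-D3(BJ)/def2-SVP in the gas phase on path 2, 6.5 kcal/mol, and that on path 1, 6.8 kcal/mol, are about the same.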